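How does this ketene join the aldehyde, and how high is the barrier on the way?

Good question, and we can take it slowly. Let us begin at the reactant end and read the two molecules as drawn: `O=[C:7]=[CH:8]c1cccs1.COC(=O)OC[CH:6]=[O:5]>>COC(=O)OC[C@@H:6]1[C@H:8](c2cccs2)[C:7](=O)[O:5]1`. As drawn, from left to right, this step is a [2+2] cycloaddition of a ketene with a carbonyl compound to a beta-lactone.

On the left stands the ketene. C7 carries a double bond to its own oxygen and a double bond to C8, and C8 carries one hydrogen and the thiophene ring. Beside it stands the aldehyde. C6 carries one hydrogen, a double bond to O5, and a methylene group that links it through an oxygen to the methyl carbonate group.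

Now compare the right-hand side. C8-C6 forms and C7-O5 forms, so two bonds are new. C8-C7 drops to a single bond, and C6-O5 drops to a single bond. The drawn product holds a four-membered ring made of one oxygen and three carbons. Read round from C6, its members are C6, C8, C7 and O5. C7 keeps its own oxygen as a carbonyl group, the thiophene ring stays on C8, and C6 and C8 are drawn as stereocentres. The thiophene sulfur and the carbonate group take no part in the drawn bond changes. Hold on to those labels.

Two conventions come along for the walk. Barriers are counted from the complex of the two partners; unless something else is named they are given in electronic energy, in the gas phase, at B3LYP-D3(BJ)/def2-SVP. For the bonds, bond orders are Wiberg bond orders in the IAO basis and charges are IAO charges.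

Take the atom pairs C8-C6 and C7-O5 and keep an eye on them. 2% into the stretch of the path in which the bonds change, the electronic energy at B3LYP-D3(BJ)/def2-SVP in the gas phase stands at 13.5 kcal/mol above the complex of the two partners; C8-C6 is 2.61 Å long (bond order 0.05), C7-O5 is 2.24 Å long (0.08).

Where does the transition state lie? The transition state comes at 29% of the stretch of the path in which the bonds change. Judged by how far the bond changes have come, the transition state is early.

How high is the barrier at that point? The climb comes out as a barrier of 22.7 kcal/mol in electronic energy above the complex of the two partners at B3LYP-D3(BJ)/def2-SVP in the gas phase. Beside it stands a barrier of 26.7 kcal/mol in electronic energy above the complex of the two partners at ωB97M-V/def2-TZVP//B3LYP-D3(BJ)/def2-SVP in the gas phase. The path has a single stage.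

Past the transition state, what do C8-C6 and C7-O5 look like? 49% into the stretch of the path in which the bonds change, the electronic energy at B3LYP-D3(BJ)/def2-SVP in the gas phase stands at 17.2 kcal/mol above the complex of the two partners; C8-C6 is 2.19 Å long (bond order 0.52), C7-O5 is 1.47 Å long (0.82). At 49% of that stretch the path is not yet at its end: the energy there lies 42.0 kcal/mol above the minimum at the product end of the path. The step as a whole carries a -24.8 kcal/mol reaction energy in electronic energy between the minima at the two ends of the path at B3LYP-D3(BJ)/def2-SVP in the gas phase.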